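Look at the bonds that have to change in `CO[c:7]1[cH:8][cH:5]o[cH:9]1.Fc1ccc(C[CH:3]=[O:1])cc1>>CO[C:7]1=[CH:8][C@H:5]2O[C@@H:9]1[O:1][C@H:3]2Cc1ccc(F)cc1`. C5-C3 and C9-O1 are the new bonds, and no bond breaks outright. C3-O1 drops to a single bond, C5-C8 and C7-C9 drop to single bonds, and C8-C7 rises to a double bond. What does that do to the molecules? You start with a five-membered ring whose oxygen is bonded to C5 and C9, with the methoxy group on C7. The partner is an aldehyde: C3 carries O1 and a methylene group that leads to the fluorinated benzene ring. In the product, C5 and C9 are linked through the old ring oxygen, through C8 and C7, and through C3 and O1.

As drawn, from left to right, this step is a hetero-Diels-Alder reaction of a diene with a heterodienophile.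

Where do the structures come from? The saddle point and the minima on both sides were optimised at B3LYP-D3(BJ)/def2-SVP, and every other level here is a single point on those structures. At the saddle point the reacting atoms form a ring of six atoms, and its shape is endo. Now you have questions to put. How high is the barrier at each level? How far apart do the levels put it? And what of the reaction energy?

Now the energies: the level is B3LYP-D3(BJ)/def2-SVP in the gas phase, the energies are given in electronic energy and a barrier is counted from the separated molecules, unless something else is named. The geometry's own level yields a barrier of 19.6 kcal/mol at B3LYP-D3(BJ)/def2-SVP in the gas phase, in electronic energy, above the separated molecules. Change the level, and you have a barrier of 19.9 kcal/mol at PBE0-D3(BJ)/def2-TZVP//B3LYP-D3(BJ)/def2-SVP in the gas phase, in electronic energy, above the separated molecules. What comes from the remaining level? The calculation gives a barrier of 23.3 kcal/mol at ωB97M-V/def2-TZVP//B3LYP-D3(BJ)/def2-SVP in the gas phase, in electronic energy, above the separated molecules.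

Turn now to the two ends of the path. For the two sides you get a reaction energy of -0.7 kcal/mol at B3LYP-D3(BJ)/def2-SVP in the gas phase, in electronic energy, between the separate, relaxed molecules of the two sides. The next level brings a reaction energy of -6.0 kcal/mol at PBE0-D3(BJ)/def2-TZVP//B3LYP-D3(BJ)/def2-SVP in the gas phase, in electronic energy, between the separate, relaxed molecules of the two sides. The remaining level brings a reaction energy of -5.1 kcal/mol at ωB97M-V/def2-TZVP//B3LYP-D3(BJ)/def2-SVP in the gas phase, in electronic energy, between the separate, relaxed molecules of the two sides.

How far does the barrier stand from the geometry's own level? Going from B3LYP-D3(BJ)/def2-SVP to PBE0-D3(BJ)/def2-TZVP//B3LYP-D3(BJ)/def2-SVP, in electronic energy in the gas phase, moves the barrier, counted from the separated molecules, by 0.3 kcal/mol: the two values count as about the same. For the remaining level, going from B3LYP-D3(BJ)/def2-SVP to ωB97M-V/def2-TZVP//B3LYP-D3(BJ)/def2-SVP, in electronic energy in the gas phase, raises the barrier, counted from the separated molecules, by 3.7 kcal/mol.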